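How high is the barrier of this step, and which number do you mean when you say "the barrier"?

Look at the drawing first: `CO[C:8]1=[CH:4][C@:1](C)([C:9](C)=O)[CH:2]=[CH:3]1>>CO[C:8]1=[CH:3][CH:2]=[C:1](C)[C@H:4]1[C:9](C)=O`. The ring has five atoms: C1, C2, C3, C8 and C4. C1 carries a methyl group and the acetyl group, which is attached through its carbonyl carbon C9. The neighbours of C1 are C2 and C4, and C4 bears one hydrogen and is double bonded to C8. C8 carries the methoxy group, and C2 is double bonded to C3.

As drawn, from left to right, this step is a [1,5]-sigmatropic shift of an acyl group around a cyclopentadiene ring.

In this step the C9-C1 bond breaks and the C9-C4 bond forms. C1-C2 and C8-C3 each rise to a double bond, while C4-C8 and C3-C2 each drop to a single bond.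

The forecaster reasoned that an acyl group would migrate well because the carbonyl could accept electron density at the bridging carbon. It expected this to bring the barrier well below what a methyl would need. The forecaster thought the methoxy group on C8 would donate into the diene and stabilize the transition state somewhat. Against this, the forecaster expected the ring to have to fold for the migrating carbon to bridge C1 and C4. For the reaction energy, the forecaster reasoned that moving the acetyl group onto a carbon bearing hydrogen would bring relief at the quaternary center. It expected the more substituted alkene to help and the carbonyl to gain no new conjugation. The forecaster concluded that the step would release energy.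

Now for the numbers: the level is ωB97M-V/def2-TZVP//B3LYP-D3(BJ)/def2-SVP in the gas phase and the energies are given in electronic energy, unless something else is named; a barrier is counted from the reactant at its lowest located minimum. Start with the bare electronic energy, where the calculation gives a barrier in electronic energy above the reactant at its lowest located minimum at ωB97M-V/def2-TZVP//B3LYP-D3(BJ)/def2-SVP in the gas phase that comes to 25.1 kcal/mol.

The blind forecast of 30.0 kcal/mol for the barrier in electronic energy above the reactant at its lowest located minimum at ωB97M-V/def2-TZVP//B3LYP-D3(BJ)/def2-SVP in the gas phase lies 4.9 kcal/mol over the calculated value.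

Zero-point energy is the vibrational energy a molecule keeps even in its lowest state. With that term included, the step has a barrier in electronic energy with zero-point energy above the reactant at its lowest located minimum at ωB97M-V/def2-TZVP//B3LYP-D3(BJ)/def2-SVP in the gas phase that comes to 24.0 kcal/mol. Enthalpy comes next, with a barrier in enthalpy above the reactant at its lowest located minimum at ωB97M-V/def2-TZVP//B3LYP-D3(BJ)/def2-SVP in the gas phase that comes to 23.8 kcal/mol. Free energy then brings a barrier in free energy (harmonic, 1 atm) above the reactant at its lowest located minimum at ωB97M-V/def2-TZVP//B3LYP-D3(BJ)/def2-SVP in the gas phase that comes to 24.8 kcal/mol. Another treatment of the low modes yields a barrier in free energy (low modes after Grimme, 1 atm) above the reactant at its lowest located minimum at ωB97M-V/def2-TZVP//B3LYP-D3(BJ)/def2-SVP in the gas phase that comes to 24.4 kcal/mol. The change of standard state completes the series with a barrier in free energy (low modes after Grimme, 1 M) above the reactant at its lowest located minimum at ωB97M-V/def2-TZVP//B3LYP-D3(BJ)/def2-SVP in the gas phase that comes to 24.4 kcal/mol.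

What about the starting point of the count? The path itself offers a barrier in electronic energy above the minimum at the reactant end of the path at ωB97M-V/def2-TZVP//B3LYP-D3(BJ)/def2-SVP in the gas phase that comes to 25.1 kcal/mol.

That leaves where the step leads. The path closes with a reaction energy of 1.4 kcal/mol in electronic energy between the minima at the two ends of the path at ωB97M-V/def2-TZVP//B3LYP-D3(BJ)/def2-SVP in the gas phase. Its ends also carry a reaction energy of -0.3 kcal/mol in electronic energy between the minima at the two ends of the path at B3LYP-D3(BJ)/def2-SVP in the gas phase. The two sides have a reaction energy of -1.5 kcal/mol in electronic energy between the separate, relaxed molecules of the two sides at ωB97M-V/def2-TZVP//B3LYP-D3(BJ)/def2-SVP in the gas phase.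

The blind forecast of -5.0 kcal/mol for the reaction energy in electronic energy between the separate, relaxed molecules of the two sides at ωB97M-V/def2-TZVP//B3LYP-D3(BJ)/def2-SVP in the gas phase lies 3.5 kcal/mol under the calculated value.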